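Question: for the cycloaddition `CC(=O)[CH:4]=[N+:8]=[N-:2].C[C:3](C1CC1)=[CH2:5]>>CC(=O)[C@H:4]1[N:8]=[N:2][CH2:5][C@@:3]1(C)C1CC1`, how high is the barrier at each of the levels applied to the same set of optimised structures, and by how much does each differ from the level of the geometry?

At the saddle point the reacting atoms C4, N8, N2, C5 and C3 form a ring of five atoms, with the acetyl carbonyl group s-trans to the C4-N8 bond. The first partner, `CC(=O)[CH:4]=[N+:8]=[N-:2]`, brings three of them: C4, which carries the acetyl group and one hydrogen, the central N8 with its formal positive charge, and the terminal N2 with its formal negative charge. The second partner, `C[C:3](C1CC1)=[CH2:5]`, brings the other two: C3, which bears a methyl group and a cyclopropyl group, and the methylene end C5. Two bonds form: C4-C3 forms between the two substituted carbons, and N2-C5 forms between the terminal nitrogen and the methylene end. C4-N8 drops to a single bond, and C3-C5 drops to a single bond as well. The product is `CC(=O)[C@H:4]1[N:8]=[N:2][CH2:5][C@@:3]1(C)C1CC1`, in which N8 and N2 are drawn with a double bond and without formal charges.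

The saddle point and the minima on both sides were optimised at B3LYP-D3(BJ)/def2-SVP in the gas phase; every other level is a single point on those structures. Two things are open. How high is the barrier at each level? How large is each shift against the level of the geometry?

On the convention, energies are given in electronic energy at B3LYP-D3(BJ)/def2-SVP in the gas phase, unless something else is named, and a barrier is counted from the separated molecules. As for the heights, keeping the structures of the saddle point and of the minima on both sides as B3LYP-D3(BJ)/def2-SVP gave them, the barrier in electronic energy above the separated molecules in the gas phase is 15.9 kcal/mol at B3LYP-D3(BJ)/def2-SVP, 14.4 kcal/mol at B3LYP-D3(BJ)/6-31G(d), 17.7 kcal/mol at M06-2X/6-31G(d), 15.5 kcal/mol at PBE0-D3(BJ)/def2-SVP, 18.4 kcal/mol at PBE0-D3(BJ)/def2-TZVP and 20.5 kcal/mol at ωB97M-V/def2-TZVP.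

The reaction energies are a matter of their own. The level of the geometry yields a -24.2 kcal/mol reaction energy in electronic energy between the separate, relaxed molecules of the two sides at B3LYP-D3(BJ)/def2-SVP in the gas phase. With the other basis set, the same step has a -26.8 kcal/mol reaction energy in electronic energy between the separate, relaxed molecules of the two sides at B3LYP-D3(BJ)/6-31G(d)//B3LYP-D3(BJ)/def2-SVP in the gas phase. Next stands a -33.6 kcal/mol reaction energy in electronic energy between the separate, relaxed molecules of the two sides at M06-2X/6-31G(d)//B3LYP-D3(BJ)/def2-SVP in the gas phase. Then comes a -32.4 kcal/mol reaction energy in electronic energy between the separate, relaxed molecules of the two sides at PBE0-D3(BJ)/def2-SVP//B3LYP-D3(BJ)/def2-SVP in the gas phase, and after it a -27.9 kcal/mol reaction energy in electronic energy between the separate, relaxed molecules of the two sides at PBE0-D3(BJ)/def2-TZVP//B3LYP-D3(BJ)/def2-SVP in the gas phase. The last single point has a -30.5 kcal/mol reaction energy in electronic energy between the separate, relaxed molecules of the two sides at ωB97M-V/def2-TZVP//B3LYP-D3(BJ)/def2-SVP in the gas phase.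

Now the shifts of the barrier, in the same order of levels. Set against B3LYP-D3(BJ)/def2-SVP, B3LYP-D3(BJ)/6-31G(d)//B3LYP-D3(BJ)/def2-SVP lowers the barrier, counted from the separated molecules, by 1.5 kcal/mol, both in electronic energy in the gas phase. Set against B3LYP-D3(BJ)/def2-SVP, M06-2X/6-31G(d)//B3LYP-D3(BJ)/def2-SVP raises the barrier, counted from the separated molecules, by 1.8 kcal/mol, both in electronic energy in the gas phase. Set against B3LYP-D3(BJ)/def2-SVP, PBE0-D3(BJ)/def2-SVP//B3LYP-D3(BJ)/def2-SVP moves the barrier, counted from the separated molecules, by 0.4 kcal/mol, which counts as about the same, both in electronic energy in the gas phase. Set against B3LYP-D3(BJ)/def2-SVP, PBE0-D3(BJ)/def2-TZVP//B3LYP-D3(BJ)/def2-SVP raises the barrier, counted from the separated molecules, by 2.5 kcal/mol, both in electronic energy in the gas phase. Set against B3LYP-D3(BJ)/def2-SVP, ωB97M-V/def2-TZVP//B3LYP-D3(BJ)/def2-SVP raises the barrier, counted from the separated molecules, by 4.6 kcal/mol, both in electronic energy in the gas phase.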